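The two reactions compared here are drawn with the same skeleton. The amino member is `[H]/N=[C:1](\N)[CH2:7][NH:4][N:3](C)C>>[NH:4]=[CH2:7].[H]/N=[C:1](\N)[N:3](C)C` and the methyl member is `[H]/N=[C:1](\C)[CH2:7][NH:4][N:3](C)C>>[NH:4]=[CH2:7].[H]/N=[C:1](\C)[N:3](C)C`. In each reactant C1 is an imine carbon bonded to the methylene carbon C7, C7 is bonded to N4, and N4 is bonded to N3, which bears two methyl groups. Between reactant and products N3-C1 forms, while C7-C1 breaks and N3-N4 breaks. C7 and N4 are found in the product `C=N`, and the reacting atoms form a ring of four atoms at the transition state. The one group that varies sits on C1, an atom that takes part in both a forming and a breaking bond: an amino group in `[H]/N=C(\N)CNN(C)C`, a methyl group in `[H]/N=C(\C)CNN(C)C`.

The forecaster reasoned that the decisive event at C1 would be attack by the lone pair of N3. It argued that the amino group should feed electron density into the carbon-nitrogen double bond, and that this delocalisation would stabilise the amino reactant. The forecaster expected part of that stabilisation to be given up at the saddle point, and it thought that the incoming nitrogen would meet a carbon of reduced electrophilicity. The forecaster judged that a methyl group would donate only weakly, and that the carbon would accept N3 more readily. The methyl member was therefore expected to have the lower barrier, by a moderate margin.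

On conventions, what follows is electronic energy at B3LYP-D3/TZVP in the gas phase wherever nothing else is named, with each barrier counted from the reactant as the data set optimised it on its own. The energies are the RGD1 data set's own, at B3LYP-D3/TZVP; the set assigned each saddle point to its reaction with a trained classifier and reports no path followed from any of them at a DFT level; bond orders and charges are ours, at B3LYP-D3(BJ)/def2-SVP on the data set's geometries. As to which member: the blind forecast that the methyl member would have the lower barrier holds: the barrier in electronic energy at B3LYP-D3/TZVP in the gas phase (above the reactant as the data set optimised it on its own) for the methyl member, 67.0 kcal/mol, is lower than that for the amino member, 74.5 kcal/mol. The blind forecast of 3.0 kcal/mol for the gap by which the methyl member would lie below the other, both barriers taken in electronic energy at B3LYP-D3/TZVP in the gas phase (above the reactant as the data set optimised it on its own), came out 4.5 kcal/mol too small. Stated from one member to the other, the barrier in electronic energy at B3LYP-D3/TZVP in the gas phase (above the reactant as the data set optimised it on its own) of the amino member lies 7.5 kcal/mol above that of the methyl member.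

The transition states can be examined bond by bond, and the bond orders are of Wiberg's kind, in the IAO basis, at B3LYP-D3(BJ)/def2-SVP on the data set's geometries. The bond that forms at the substituted carbon is N3-C1. The two members are about the same in the mean share of their change in bond order that the three forming and breaking bonds have made and the share of its change in bond order that N3-C1 has made, all at the transition state. The bond that breaks at the same carbon is C7-C1, and here the share of its change in bond order that C7-C1 has made at the transition state of the amino member, 64%, is larger than that at the transition state of the methyl member, 40%. The remaining breaking bond, N3-N4, is one atom removed from C1, and for it the share of its change in bond order that N3-N4 has made at the transition state of the amino member, 29%, is smaller than that at the transition state of the methyl member, 45%.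

Within each member the bonds can be set against one another. At the transition state of the amino member, C7-C1 is further along than N3-N4, and at the transition state of the amino member, N3-N4 is less advanced than N3-C1. N3-C1 is further along than C7-C1 at the transition state of the methyl member, and N3-C1 is further along than N3-N4 at the transition state of the methyl member. On how evenly the bonds change, the synchronicity at the transition state of the amino member, 0.77, is smaller than that at the transition state of the methyl member, 0.83. In overall position, the transition state is central in both members. For the products, the reaction energy in electronic energy at B3LYP-D3/TZVP in the gas phase (between the molecules of the two sides, each as the data set optimised it on its own) for the methyl member, -8.1 kcal/mol, is lower than that for the amino member, -3.0 kcal/mol.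

Which feature of the transition state goes with the barrier in this pair?

In this pair the lower barrier in electronic energy at B3LYP-D3/TZVP in the gas phase goes with the smaller share of its change in bond order that C7-C1 has made at the transition state.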